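In the alkyne `[CH:8]#[C:4]CCOC(C)=O` the reacting atoms are the two carbons of the triple bond: C8 is the terminal carbon and bears one hydrogen, and C4 bears a chain of two methylene groups that ends at the single-bonded oxygen of an ester group, whose carbonyl carbon carries a methyl group. In the sulfenic acid `C[S:5][OH:6]` S5 bears a methyl group and O6, and O6 bears H6. The reaction as drawn is `CC(=O)OCC[C:4]#[CH:8].C[S:5][OH:6]>>CC(=O)OCC[C:4](=[CH2:8])[S@:5](C)=[O:6]`. The step drawn here, read from left to right, is a syn addition of a sulfenic acid to an alkyne over five centres, giving the vinyl sulfoxide. The product `[CH2:8]=[C:4](CCOC(C)=O)[S@:5](C)=[O:6]` has one new bond at each alkyne carbon. C4-S5 is new, and it joins the inner alkyne carbon to the sulfur. C8-H6 is new as well, and it makes C8 a methylene end with two hydrogens. O6-H6 is gone: H6 passes from O6 to C8. C8-C4, drawn triple in the alkyne, is drawn double in the product. C4 now carries three groups: the methylene end by its double bond, the chain and S5. S5 also carries three: the methyl group, C4 and O6, and the sulfur-oxygen bond, drawn single in the acid, is drawn double in the product. The product's sulfur is drawn with a defined configuration. One set of geometries, optimised at B3LYP-D3(BJ)/def2-SVP, serves both levels; all energies are electronic energies in the gas phase; reaction energies are differences between the separate, relaxed molecules of the two sides. From B3LYP-D3(BJ)/def2-SVP to B3LYP-D3(BJ)/def2-TZVP this step's reaction energy goes from -27.9 kcal/mol to -33.1 kcal/mol, a shift of -5.2 kcal/mol. Within the class, over 339 counted steps, the same change of level shifts the reaction energy by -6.0 kcal/mol in the median, by -6.6 kcal/mol to -4.5 kcal/mol in eight of ten; this step, one of those counted, lies inside that span. On a further step of the class, its reaction energy at B3LYP-D3(BJ)/def2-SVP less 6.0 kcal/mol stands for the one at B3LYP-D3(BJ)/def2-TZVP, give or take 1.5 kcal/mol, that span's farthest reach from its median; the margin tells how well the one level can stand in for the other in this class, not how accurate either is. Applied to this step, the rule turns -27.9 kcal/mol into -33.9 kcal/mol (less 6.0 kcal/mol); at B3LYP-D3(BJ)/def2-TZVP the calculation gives -33.1 kcal/mol; the two values lie 0.8 kcal/mol apart, inside the margin; the rule aside, 5.2 kcal/mol separates the value at B3LYP-D3(BJ)/def2-SVP from the value at B3LYP-D3(BJ)/def2-TZVP.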